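The bonds to make and break come straight off the reaction as drawn: `O=[C:3]([N:5]=[N+:2]=[N-:1])[c:4]1cccc(-c2cccnc2)c1>>[N:1]#[N:2].O=[C:3]=[N:5][c:4]1cccc(-c2cccnc2)c1`. C4-N5 forms, and C4-C3 and N5-N2 break. On the left stands an acyl azide: the carbonyl carbon C3 carries the oxygen, the ring carbon C4 and the nitrogen chain N5, N2, N1. On the right stand two molecules, dinitrogen and an isocyanate.

Start with what stays put. C4 belongs to a six-membered carbon ring, and that ring also carries a second six-membered ring, one with a nitrogen in it, meta to the acyl azide. Both six-membered rings are drawn the same on the two sides of the arrow, and the nitrogen of the second ring takes no part in any change. The oxygen stays on C3, and no hydrogen moves.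

Now track C4. On the left it is bonded to C3; on the right it is bonded to N5. So the aryl group moves from a carbon to the neighbouring nitrogen. N5 starts out bonded to C3 and N2, and it ends up bonded to C3 and C4. C3-N5, a single bond as drawn on the left, rises to a double bond. C3 keeps its double bond to oxygen and becomes the central carbon of the isocyanate. N5-N2 is drawn as a double bond, and it breaks outright. N2 and N1 leave as a pair, and N2-N1, drawn double on the left, rises to a triple bond in dinitrogen.

That makes one bond formed, two broken and two changing order, all in the same step. As someone who runs reactions, I want one thing from the calculation: how high is the barrier to this step?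

Energies are electronic, at B3LYP-D3(BJ)/def2-SVP; the barrier is counted from the minimum at the reactant end of the path; each number in a solvent rests on single points at the gas-phase geometries and is set against the gas phase; 0.5 kcal/mol or less counts as about the same. For this step the calculation finds a barrier of 41.0 kcal/mol in the gas phase. In acetonitrile the conductor-like model lowers the barrier by 2.4 kcal/mol and SMD lowers it by 1.8 kcal/mol. In toluene the conductor-like model lowers the barrier by 1.3 kcal/mol and SMD lowers it by 0.7 kcal/mol. Of the two solvents in the conductor-like model, acetonitrile gives the lower barrier, by 1.1 kcal/mol. Charges are IAO charges. The labelled atoms are N1, N2 and N5 of the azide chain, the carbonyl carbon C3 and the ring carbon C4, and at them C4-N5 forms, C4-C3 and N5-N2 break, C3-N5 rises to a double bond and N2-N1 rises to a triple bond. Signs aside, the labelled atoms bear 0.41 e less charge at the transition state than at the reactant end of the path. Of every 100 steps computed alike whose labelled atoms bear over 0.10 e less charge, signs aside, at the transition state, acetonitrile in the conductor-like model lowers the barrier in 31, leaves it about the same in 35 and raises it in 34: this step is one of the 31 with the lower barrier; in SMD acetonitrile lowers this step's barrier. B3LYP-D3(BJ)/def2-SVP puts this step's gas-phase barrier too high: on the same geometries ωB97M-V/def2-TZVP gives 31.8 kcal/mol.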